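Which ring of atoms holds the bonds that change in `C=C(C)/N=[CH:8]/[OH:7]>>C=C(C)N=[C:8]=[O:7].[H][H]`? What changes in this step is this: a hydrogen-hydrogen bond forms, a carbon-hydrogen bond breaks, a hydrogen-oxygen bond breaks and a carbon-oxygen single bond becomes a double bond; the class of this step holds steps that start from one molecule, taken from two public data sets and computed anew, that share one pattern of such changes with it. The class takes in which changing bonds share an atom and leaves out all else in a structure; in size the members go up to 9 non-hydrogen atoms.

At the saddle point the reacting atoms form a ring of four atoms: C8, O7, H7 and H8. Two members of this ring are hydrogens; the other two are the carbon and the oxygen of one carbon-oxygen bond.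

What stands at these atoms in the reactant? The molecule is an imidic acid. C8 carries H8, a single bond to O7 and a double bond to a nitrogen, and O7 carries H7. The two hydrogens therefore stand on neighbouring atoms. The nitrogen's other bond goes to an alkene carbon, which also bears a methyl group and a double bond to a methylene end. No atom carries a formal charge as drawn.

Which bonds change, and between which atoms? C8-H8 breaks and O7-H7 breaks. H7-H8 forms, a new bond between the two hydrogens of the ring. C8-O7 rises to a double bond.

What is new in the products? One reactant molecule gives two product molecules. The hydrogens make up dihydrogen, `[H][H]`. The other product is the isocyanate `C=C(C)N=[C:8]=[O:7]`, in which C8 bears two double bonds, one to the nitrogen and one to O7, and no hydrogen, while O7 is bonded to C8 alone.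

B3LYP-D3(BJ)/def2-SVP for energies, geometries and harmonic frequencies alike, an ideal gas at 298.15 K and 1 atm; in this class one molecule passes through the saddle point, and barriers count from the minimum at the reactant end of the path. Three terms lead from the electronic barrier to the free energy of activation: zero-point energy, thermal enthalpy, and minus the temperature times the entropy, each as a change. This step has an electronic barrier of 72.5 kcal/mol; in free energy it stands at 65.2 kcal/mol: a correction of -7.3 kcal/mol. -0.8 kcal/mol is the entropy term by itself: translation and nearly all rotation of the single molecule carry through to the saddle point unchanged. Over 102 counted steps of the class: a median correction of -5.9 kcal/mol, -6.9 kcal/mol to -5.4 kcal/mol for four in five; this step's correction lies under that range. The rule to carry over: electronic barrier less 5.9 kcal/mol gives the barrier in free energy, within 1.0 kcal/mol for at least four in five counted steps. Checked on this step itself: 66.6 kcal/mol from the rule, 65.2 kcal/mol from the calculation, a distance of 1.4 kcal/mol, outside the margin.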